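Which bonds have to be made and broken across `C[C@:4]1(c2ccncc2)[CH2:7][O:3][C:1]1=O>>C[C:4](c1ccncc1)=[C:1]=O.[CH2:7]=[O:3]`?

The step drawn here, read from left to right, is a [2+2] cycloreversion of a beta-lactone to a ketene and a carbonyl compound.

C4-C7 breaks, and O3-C1 breaks. These are opposite sides of the ring. No bond forms between atoms that were apart on the left. C4-C1 rises to a double bond, and C7-O3 rises to a double bond.

What is the molecule on the left? It is the beta-lactone `C[C@:4]1(c2ccncc2)[CH2:7][O:3][C:1]1=O`, a four-membered ring of three carbons and one oxygen. The ring oxygen O3 is the ester oxygen, and C1 is the carbonyl carbon of the ester group.

What sits at the reacting atoms? C4 carries a methyl group and a pyridine ring, which is joined through the carbon opposite its nitrogen. C4 is also a stereocentre, drawn in one configuration. C7 is a methylene carbon.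

What stands on the right? There are two molecules. The first is the ketene `C[C:4](=[C:1]=O)c1ccncc1`, in which C1 is the central carbon of the cumulated double bonds. C4 is the ketene's substituted end, and it is no longer a stereocentre. The second is formaldehyde, `[CH2:7]=[O:3]`, built from C7 and O3.

A reaction energy here is the product side's energy less the reactant side's, taken between the separate, relaxed molecules of the two sides; the level is B3LYP-D3(BJ)/def2-SVP in the gas phase, for geometries and harmonic frequencies too; throughout this class one molecule becomes two; 298.15 K, every species an ideal gas at 1 atm.

A correction of -17.0 kcal/mol leads from this step's reaction energy of 33.9 kcal/mol in electronic energy to 16.9 kcal/mol in free energy.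

The entropy term alone comes to -13.3 kcal/mol: two molecules move and turn freely where one did, and what was vibration is now free motion; zero-point energy and thermal enthalpy make up the other -3.7 kcal/mol of the correction.

Over all 8,144 computed steps in which one molecule becomes two, whatever their class, none larger than 24 non-hydrogen atoms, the corrections centre on a median of -15.1 kcal/mol, with four in five between -17.1 kcal/mol and -13.3 kcal/mol; without a class to go by, the estimate is the electronic reaction energy less 15.1 kcal/mol, give or take 2.0 kcal/mol. That margin comes from the steps counted, most of which lose a small molecule, and does not hold for every class: many steps that split a molecule take off about 18 kcal/mol.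

Narrowed to this class (167 counted steps) the median correction is -17.5 kcal/mol and four in five fall between -18.4 kcal/mol and -16.9 kcal/mol; the step told here stands inside that range.

The finer rule puts the reaction energy in free energy of a further step of the class at its electronic reaction energy less 17.5 kcal/mol, margin 0.9 kcal/mol (how far that range reaches from its median); the margins told here describe the correction's spread, not the reaction energy's accuracy.

Worked on this step, the rule by the count of molecules gives 18.8 kcal/mol; computed: 16.9 kcal/mol; 1.9 kcal/mol apart, inside the count's margin of 2.0 kcal/mol.

Worked with the class's median, 33.9 kcal/mol less 17.5 kcal/mol comes to 16.4 kcal/mol, 0.5 kcal/mol from the computed 16.9 kcal/mol, inside the class's margin of 0.9 kcal/mol; the nearer estimate is the class's.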